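`Cl[c:8]1o[cH:4][cH:6][cH:9]1.C1CC1[CH:1]=[O:5]>>Cl[C@:8]12O[C@H:4]([CH:6]=[CH:9]1)[O:5][C@H:1]2C1CC1`

`CO[c:8]1o[cH:4][cH:6][cH:9]1.C1CC1[CH:1]=[O:5]>>CO[C@:8]12O[C@H:4]([CH:6]=[CH:9]1)[O:5][C@H:1]2C1CC1`

Each of the two reactions drawn here, read from left to right, is a hetero-Diels-Alder reaction of a diene with a heterodienophile.

Same in both: the partner, an aldehyde whose carbonyl carbon C1 carries a cyclopropyl group and a hydrogen, with O5 as the carbonyl oxygen; and the furan ring, which runs C8, C9, C6, C4 and the ring oxygen, with that oxygen bonded to both C8 and C4. The furan is the diene, and the C1-O5 double bond of the aldehyde is the heterodienophile. Two bonds form in each reaction, C8-C1 and C4-O5, and no bond is drawn as breaking. Inside the furan, C9-C6 rises to a double bond, while C8-C9 and C6-C4 each drop to a single bond; C1-O5 drops to a single bond as well. Now what differs: one group, the one on C8. The chloro member has a chlorine atom there, the methoxy member a methoxy group bonded through its oxygen. The varied group therefore sits directly on an atom that gains a bond, C8 being one end of the new C8-C1 bond. Each product is a bridged bicycle: a six-membered ring of C8, C9, C6, C4, O5 and C1, with the former furan oxygen spanning C8 and C4 as a bridge. C8 keeps the varied group, and C1 keeps the cyclopropyl group.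

The kind of energy and the medium stay the same throughout: electronic energy, in the gas phase; both levels are asked on one set of geometries, optimised at B3LYP-D3(BJ)/def2-SVP; the zero of both barriers is the separated molecules; a gap is called only where it is larger than 1.0 kcal/mol. At B3LYP-D3(BJ)/def2-SVP, the chloro member has a barrier of 26.7 kcal/mol and the methoxy member one of 29.0 kcal/mol; the gap is 2.3 kcal/mol, and the lower barrier is the chloro member's. The chloro member comes to a barrier of 28.1 kcal/mol at ωB97M-V/def2-TZVP, the methoxy member to one of 30.6 kcal/mol, a gap of 2.5 kcal/mol with the chloro member as the lower. Going from B3LYP-D3(BJ)/def2-SVP to ωB97M-V/def2-TZVP, the barrier of the chloro member moves by +1.4 kcal/mol, that of the methoxy member by +1.6 kcal/mol; with its sign, as the methoxy member's barrier less the chloro member's, the gap reads +2.3 kcal/mol and then +2.5 kcal/mol: a move of 0.2 kcal/mol. Among 509 counted pairs that 516 reactions of the class form, a gap moves by 0.5 kcal/mol in the median where a barrier moves by 5.1 kcal/mol (sizes alone), and by 0.9 kcal/mol or less in eight pairs of ten; where the gap is called at B3LYP-D3(BJ)/def2-SVP, in 357 pairs, the order holds at ωB97M-V/def2-TZVP in 331, turns in 1 and is too close to call in 25; this pair is one of those counted. When a further pair of the class is taken up, the gap at ωB97M-V/def2-TZVP is estimated as the gap at B3LYP-D3(BJ)/def2-SVP, plus or minus 0.9 kcal/mol in eight cases of ten; a single barrier is another matter: its median move, 5.1 kcal/mol, is at least twice the gap's, 0.5 kcal/mol; none of these numbers says how accurate either level is. Here the gap moves by 0.2 kcal/mol and so lies within the 0.9 kcal/mol that eight of ten keep; and the order stands: the lower barrier is the chloro member's at B3LYP-D3(BJ)/def2-SVP and at ωB97M-V/def2-TZVP.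

How often such an estimate holds was counted on some computed cases of the class; for further cases it may hold less often.

The members are compared by their exo transition states, and the endo ones are left out.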